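`Clc1ccccc1[C:2]#[N+:7][O-:6].CCO[C:8]#[CH:4]`

A chlorophenyl ring sits on C2 of the nitrile oxide `[O-:6][N+:7]#[C:2]c1ccccc1Cl`, with its chlorine on the ring carbon next to the one that bears C2. The chain of C2, N7 and O6 ends in an oxygen with a formal negative charge, and N7 carries a formal positive charge. This partner is the same in all five members. The other partner is a terminal alkyne, here `[CH:4]#[C:8]OCC`, in which C4 bears a hydrogen and C8 bears the group that varies. The ethoxy member, as drawn, is `Clc1ccccc1[C:2]#[N+:7][O-:6].CCO[C:8]#[CH:4]>>CCO[c:8]1[o:6][n:7][c:2](-c2ccccc2Cl)[cH:4]1`. Two bonds form in every member, C2-C4 and O6-C8, and no bond is drawn as breaking. At the transition state the reacting atoms C2, N7, O6, C8 and C4 form a ring of five atoms. The varied group stands directly on a reacting atom, the carbon that takes up the oxygen, and it stays on that carbon in the product, as in `CCOc1cc(-c2ccccc2Cl)no1`.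

The five groups fall into two sets as drawn. The ethoxy and methoxy groups, in `[CH:4]#[C:8]OCC` and `[CH:4]#[C:8]OC`, join C8 through an oxygen atom. The methyl, cyclopropyl and trifluoromethyl groups, in `[CH:4]#[C:8]C`, `[CH:4]#[C:8]C1CC1` and `[CH:4]#[C:8]C(F)(F)F`, join C8 through a carbon atom. That carbon bears three hydrogens in the first of these, belongs to a ring of three carbons in the second, and bears three fluorines in the third.

From the structures alone, one would expect the group on C8 to set the order of the barriers. The forecaster reasoned that a nitrile oxide would react readily with an alkyne carrying either a strongly withdrawing or a strongly donating group. The forecaster expected that the trifluoromethyl group would give the lowest barrier; it reasoned that the group would pull density out of the triple bond and make C4 a better partner for the carbon end of the dipole. The forecaster expected that ethoxy and methoxy would come next; it argued that their oxygen would push density onto C4 and polarise the triple bond in the sense that the new bonds need. Ethoxy should stand a shade ahead of methoxy, since its longer alkyl chain should donate slightly more. The forecaster judged that cyclopropyl would be a weak donor through its bent bonds and would land just below methyl. Methyl should polarise the triple bond the least and should give the highest barrier.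

For the energies that now enter, unless the sentence names something else, read every energy as electronic energy at ωB97M-V/def2-TZVP on geometries from B3LYP-D3(BJ)/def2-SVP in the gas phase and every barrier as measured from the separated molecules. The blind forecast that the barriers would rise in the order the trifluoromethyl member, the ethoxy member, the methoxy member, the cyclopropyl member and the methyl member holds as far as the calculation tells them apart: in rising order of the barrier in electronic energy above the separated molecules at ωB97M-V/def2-TZVP//B3LYP-D3(BJ)/def2-SVP in the gas phase: the trifluoromethyl member, 13.1 kcal/mol, and the ethoxy member, 13.4 kcal/mol, and the methoxy member, 13.7 kcal/mol, about the same; the cyclopropyl member, 15.1 kcal/mol, and the methyl member, 15.1 kcal/mol, about the same. Across the five members the calculation arrives at a range of 2.0 kcal/mol between the lowest and the highest value of the barrier in electronic energy above the separated molecules at ωB97M-V/def2-TZVP//B3LYP-D3(BJ)/def2-SVP in the gas phase in the series. Beside it stands a range of 3.1 kcal/mol between the lowest and the highest value of the barrier in electronic energy above the separated molecules at B3LYP-D3(BJ)/def2-SVP in the gas phase in the series.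

What else changes from member to member? For the electron distribution and the bonds at the saddle point, the charges are IAO charges and the bond orders are of Wiberg's kind, in the IAO basis, at B3LYP-D3(BJ)/def2-SVP. The transition state is early in all five members. For the two oxygen-linked groups, on average the two forming bonds stand at 17% of their change in bond order at the transition state of the ethoxy member, and on average the two forming bonds stand at 17% of their change in bond order at the transition state of the methoxy member. Among the carbon-linked groups, on average the two forming bonds stand at 19% of their change in bond order at the transition state of the methyl member, and on average the two forming bonds stand at 19% of their change in bond order at the transition state of the cyclopropyl member. The last of the set gives the same kind of figure: on average the two forming bonds stand at 20% of their change in bond order at the transition state of the trifluoromethyl member.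

The distance between the oxygen of the dipole and the substituted carbon is the next quantity. The optimised structures have O6-C8 at 2.67 Å at the transition state of the ethoxy member and O6-C8 at 2.61 Å at the transition state of the methoxy member. The carbon-linked groups have O6-C8 at 2.42 Å at the transition state of the cyclopropyl member, O6-C8 at 2.39 Å at the transition state of the methyl member and O6-C8 at 2.29 Å at the transition state of the trifluoromethyl member.

The charges come atom by atom, starting at the alkyne carbon that carries the hydrogen. In rising order of the charge on C4 at the transition state: the ethoxy member, -0.34 e, and the methoxy member, -0.33 e, about the same; the cyclopropyl member, -0.26 e, and the methyl member, -0.26 e, about the same; the trifluoromethyl member, -0.19 e. At the carbon that carries the varied group, in rising order of the charge on C8 at the transition state: the trifluoromethyl member, -0.06 e; the cyclopropyl member, 0.02 e, and the methyl member, 0.03 e, about the same; the ethoxy member, 0.19 e, and the methoxy member, 0.19 e, about the same. The oxygen of the dipole gives a third series: in rising order of the charge on O6 at the transition state: the ethoxy member, -0.37 e, and the methoxy member, -0.36 e, about the same; the cyclopropyl member, -0.31 e, and the methyl member, -0.31 e, about the same; the trifluoromethyl member, -0.27 e. The carbon end of the dipole has 0.04 e on C2 at the transition state of the ethoxy member and 0.03 e on C2 at the transition state of the trifluoromethyl member.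

How evenly do the two new bonds develop? In rising order of the synchronicity at the transition state: the ethoxy member, 0.66, and the methoxy member, 0.69, about the same; the cyclopropyl member, 0.79, and the methyl member, 0.82, about the same; the trifluoromethyl member, 0.88.

The whole step remains, from the separate partners to the ring. The ethoxy member comes with a reaction energy for the ethoxy member of -93.2 kcal/mol in electronic energy between the separate, relaxed molecules of the two sides at ωB97M-V/def2-TZVP//B3LYP-D3(BJ)/def2-SVP in the gas phase. Its oxygen-linked neighbour comes with a reaction energy for the methoxy member of -94.2 kcal/mol in electronic energy between the separate, relaxed molecules of the two sides at ωB97M-V/def2-TZVP//B3LYP-D3(BJ)/def2-SVP in the gas phase. Among the carbon-linked groups, the calculation has a reaction energy for the methyl member of -84.5 kcal/mol in electronic energy between the separate, relaxed molecules of the two sides at ωB97M-V/def2-TZVP//B3LYP-D3(BJ)/def2-SVP in the gas phase. The ring of three carbons on C8 brings a reaction energy for the cyclopropyl member of -85.6 kcal/mol in electronic energy between the separate, relaxed molecules of the two sides at ωB97M-V/def2-TZVP//B3LYP-D3(BJ)/def2-SVP in the gas phase. The three fluorines bring a reaction energy for the trifluoromethyl member of -85.8 kcal/mol in electronic energy between the separate, relaxed molecules of the two sides at ωB97M-V/def2-TZVP//B3LYP-D3(BJ)/def2-SVP in the gas phase.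

Does the reaction energy go along with the barrier here?

Among the five members, in every pair that differs in both, the lower barrier in electronic energy above the separated molecules at ωB97M-V/def2-TZVP//B3LYP-D3(BJ)/def2-SVP in the gas phase goes with the lower reaction energy between the separate, relaxed molecules of the two sides; in one further pair the barrier differs though the reaction energy does not.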